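`CN(C)C(=O)[C@H:3]1[CH2:8][O:9][C:2]1=O`

C3-C2 has to break. C8-O9 has to break. C3-C8 rises to a double bond, and O9-C2 rises to a double bond. That is my list of changes, and the whole reaction reads `CN(C)C(=O)[C@H:3]1[CH2:8][O:9][C:2]1=O>>CN(C)C(=O)[CH:3]=[CH2:8].O=[C:2]=[O:9]`.

Now I look at the reactant, `CN(C)C(=O)[C@H:3]1[CH2:8][O:9][C:2]1=O`. It holds a four-membered ring. I walk round that ring atom by atom: C3, C8, O9, C2, and back to C3. C2 carries the carbonyl oxygen. O9 is the ring oxygen, bonded to C8 and to C2. C8 is the methylene end. C3 carries one hydrogen and the dimethylamide group.

Next I cut the ring: I take out C3-C2 and C8-O9. Two fragments remain. One holds C2, its carbonyl oxygen and O9. That is `O=C=O`, carbon dioxide. The other holds C3 and C8, with the dimethylamide group still on C3. That is `C=CC(=O)N(C)C`. I check the atoms. Every atom of the reactant ends up in one of the two products, so one molecule gives two and no partner is needed.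

I write down what is open. Is there a resting place between the two ends, with one ring bond gone and the other still in place? Where on the path does the transition state lie? How high is it? Do C3-C2 and C8-O9 change together, or one after the other? I leave these open and walk the path from the reactant end.

I need energies for that. What follows is electronic energy at B3LYP-D3(BJ)/def2-SVP in the gas phase wherever nothing else is named, with each barrier counted from the minimum at the reactant end of the path. I need bond orders too. Bond orders are Wiberg bond orders in the IAO basis.

I start with the two ring bonds that have to break, C3-C2 and C8-O9, and read their lengths and bond orders. At 3% of the stretch of the path in which the bonds change the electronic energy at B3LYP-D3(BJ)/def2-SVP in the gas phase is 8.4 kcal/mol above the minimum at the reactant end of the path, with C3-C2 at 1.57 Å (bond order 0.88), C8-O9 at 1.66 Å (0.83).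

Now my question on a resting place. The path runs in one stage.

Next I go to the top of the path. Where does it sit? The transition state lies at 54% of the stretch of the path in which the bonds change, and judged by how far the bond changes have come, the transition state is central. I look at the same two ring bonds there. At 54% of the stretch of the path in which the bonds change the electronic energy at B3LYP-D3(BJ)/def2-SVP in the gas phase is 37.5 kcal/mol above the minimum at the reactant end of the path, with C3-C2 at 1.89 Å (bond order 0.45), C8-O9 at 2.03 Å (0.29).

The height of that top is my next number. In the calculation, the path carries a barrier in electronic energy above the minimum at the reactant end of the path at B3LYP-D3(BJ)/def2-SVP in the gas phase that comes to 37.5 kcal/mol. Beside it stands a barrier in electronic energy above the minimum at the reactant end of the path at ωB97M-V/def2-TZVP//B3LYP-D3(BJ)/def2-SVP in the gas phase that comes to 41.1 kcal/mol.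

Now the two ring bonds against each other. Which of them has come further at the top? At the transition state, C3-C2 is less advanced than C8-O9. I take each ring bond on its own along the path. C3-C2 is half changed at 53% of the stretch of the path in which the bonds change, and C8-O9 is half changed at 44% of that stretch.

One stop remains. I go past the top, keep my eye on the same two ring bonds, and keep the two product fragments in view. At 78% of the stretch of the path in which the bonds change the electronic energy at B3LYP-D3(BJ)/def2-SVP in the gas phase is 26.6 kcal/mol above the minimum at the reactant end of the path, with C3-C2 at 2.09 Å (bond order 0.17), C8-O9 at 2.15 Å (0.07).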